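Start with the two molecules as drawn. The azide `C=C[N:4]=[N+:1]=[N-:5]` carries a vinyl group on N4, and N5 is its free end, with N1 between them. The alkyne `[CH:6]#[C:7]B(OC)OC` bears a boronate group with two methoxy groups on C7, while C6 holds only a hydrogen. Two bonds have to be made, N4-C7 forms and N5-C6 forms, and that closes the five-membered ring of `C=C[n:4]1[n:1][n:5][cH:6][c:7]1B(OC)OC`. In the product the boronate group on C7 sits next to the nitrogen that carries the vinyl group.

The forecaster pictured both new bonds being made in one transition state. It reasoned that the boronate group should make the alkyne a better partner for the azide. The forecaster thought that this orientation should cost somewhat more than the opposite one, and it reasoned that the vinyl and boronate groups would be brought close together. The forecaster argued that the bending of the azide and of the alkyne would set the height of the barrier. For the reaction energy it expected a strongly downhill value, because a triple bond and the cumulated azide would be traded for two single bonds and a stable ring.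

Now the convention for the energies: barriers are counted from the complex of the two partners; unless something else is named they are given in electronic energy, in the gas phase, at ωB97M-V/def2-TZVP//B3LYP-D3(BJ)/def2-SVP. For this saddle point the calculation gives a barrier of 23.6 kcal/mol in electronic energy above the complex of the two partners at ωB97M-V/def2-TZVP//B3LYP-D3(BJ)/def2-SVP in the gas phase. On the height of the climb, the blind forecast of 22.0 kcal/mol for the barrier in electronic energy above the complex of the two partners at ωB97M-V/def2-TZVP//B3LYP-D3(BJ)/def2-SVP in the gas phase came out 1.6 kcal/mol too low, which counts as a hit. The far end of the path shows a reaction energy in electronic energy between the minima at the two ends of the path at ωB97M-V/def2-TZVP//B3LYP-D3(BJ)/def2-SVP in the gas phase that comes to -61.9 kcal/mol. The blind forecast of -60.0 kcal/mol for the reaction energy in electronic energy between the minima at the two ends of the path at ωB97M-V/def2-TZVP//B3LYP-D3(BJ)/def2-SVP in the gas phase came out 1.9 kcal/mol too high, which counts as a hit.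

The same saddle point can be quoted in other kinds of energy. With the vibrational ground level included, going from electronic energy to electronic energy with zero-point energy at B3LYP-D3(BJ)/def2-SVP in the gas phase moves the barrier, counted from the complex of the two partners, by 0.1 kcal/mol, which counts as about the same. The enthalpy of activation is the difference in heat content between the saddle point and the starting complex, thermal energy of motion included. Quoted that way, one finds a barrier of 22.6 kcal/mol in enthalpy above the complex of the two partners at ωB97M-V/def2-TZVP//B3LYP-D3(BJ)/def2-SVP in the gas phase. The next kind is a barrier of 24.9 kcal/mol in free energy (harmonic, 1 atm) above the complex of the two partners at ωB97M-V/def2-TZVP//B3LYP-D3(BJ)/def2-SVP in the gas phase. Treating the soft vibrations differently leaves a barrier of 24.6 kcal/mol in free energy (low modes after Grimme, 1 atm) above the complex of the two partners at ωB97M-V/def2-TZVP//B3LYP-D3(BJ)/def2-SVP in the gas phase. With the other standard state the harmonic value is a barrier of 24.9 kcal/mol in free energy (harmonic, 1 M) above the complex of the two partners at ωB97M-V/def2-TZVP//B3LYP-D3(BJ)/def2-SVP in the gas phase.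

Next come other methods on unchanged structures: on the geometries optimised at B3LYP-D3(BJ)/def2-SVP, the saddle point's and those of the minima on both sides, the barrier in electronic energy above the complex of the two partners in the gas phase comes to 18.4 kcal/mol at B3LYP-D3(BJ)/def2-SVP, 24.6 kcal/mol at M06-2X/6-311+G(d,p), 26.0 kcal/mol at M06-2X/def2-TZVP, 23.6 kcal/mol at ωB97X-D/6-311+G(d,p) and 23.6 kcal/mol at ωB97M-V/def2-TZVP. Against the method of the geometry, going from B3LYP-D3(BJ)/def2-SVP to M06-2X/def2-TZVP//B3LYP-D3(BJ)/def2-SVP, in electronic energy in the gas phase, raises the barrier, counted from the complex of the two partners, by 7.6 kcal/mol. For another functional, going from B3LYP-D3(BJ)/def2-SVP to ωB97X-D/6-311+G(d,p)//B3LYP-D3(BJ)/def2-SVP, in electronic energy in the gas phase, raises the barrier, counted from the complex of the two partners, by 5.2 kcal/mol. Solvent models come at the end. For the polar medium, going from the gas phase to the SMD (solvation model based on density) continuum model of acetonitrile at B3LYP-D3(BJ)/def2-SVP, in electronic energy, moves the barrier, counted from the complex of the two partners, by 0.3 kcal/mol, which counts as about the same. For the aromatic one, going from the gas phase to the SMD (solvation model based on density) continuum model of toluene at B3LYP-D3(BJ)/def2-SVP, in electronic energy, moves the barrier, counted from the complex of the two partners, by 0.3 kcal/mol, which counts as about the same.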